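The bonds to be made and broken all stand in `C=[CH:1][O:4][C:8](=O)[O:3]O>>O=[C:8]=[O:4].C=[CH:1][O:3]O`: C1-O3 has to form, and C1-O4 and C8-O3 have to break. What is called its class here: steps of two public data sets, computed anew, whose bonds form, break and change in order between the same elements and in the same pattern as this one's.

So what are you looking at? The reactant `C=[CH:1][O:4][C:8](=O)[O:3]O` is one small open-chain molecule. Its spine runs from a vinyl group through O4 to C8, and on through O3 to a terminal oxygen that carries a hydrogen. What sits on each reacting atom? C1 is the inner carbon of the vinyl group: it bears one hydrogen, a double bond to a methylene end, and O4. O4 is the bridge, with single bonds to C1 and C8. C8 is a carbonyl carbon, with a double bond to an unlabelled oxygen and single bonds to O4 and O3. O3 belongs to a peroxide link, joined to C8 and to the terminal oxygen. As drawn, the vinyl double bond and the oxygen-oxygen bond stay as they are, and you can set them aside.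

What do the changes do to the skeleton? O3 exchanges C8 for C1 as its carbon partner, and C1 gives up O4. At the transition state, C1, O3, C8 and O4 form a ring of four atoms. And what of C8-O4? That single bond rises to a double bond. You end with two molecules. One is carbon dioxide, `O=[C:8]=[O:4]`, in which C8 bears O4 and the formerly carbonyl oxygen by double bonds. The other is vinyl hydroperoxide, `C=[CH:1][O:3]O`, whose new C1-O3 bond puts the peroxide link straight onto the vinyl group.

Barriers from the minimum at the reactant end of the path, in electronic energy, in the gas phase, on geometries optimised at B3LYP-D3(BJ)/def2-SVP. This step's barrier reads 61.9 kcal/mol at B3LYP/def2-SVP and 61.2 kcal/mol at B3LYP-D3(BJ)/def2-SVP, a move by -0.7 kcal/mol. That move has a median of -0.7 kcal/mol in its class (112 steps computed alike) and runs from -1.5 kcal/mol to -0.1 kcal/mol in eight of ten: this step lies inside that span. For a next step of this class computed alike: add the class's median to the barrier at B3LYP/def2-SVP and allow for 0.8 kcal/mol: in eight of ten or more of these steps the sum lay that near the barrier at B3LYP-D3(BJ)/def2-SVP. For this step the sum is 61.2 kcal/mol and the barrier at B3LYP-D3(BJ)/def2-SVP 61.2 kcal/mol: 0.0 kcal/mol apart, within the allowance; taken as it is, the barrier at B3LYP/def2-SVP misses that at B3LYP-D3(BJ)/def2-SVP by 0.7 kcal/mol; this step is itself among the 112 steps counted.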